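Seeing the two structures, the forecaster thought of the two ends of the carbon chain before anything else. The step as drawn is `C/[CH:3]=[C:9](Cl)/[CH:4]=[CH:1]\[CH3:5]>>C[CH2:3]/[C:9](Cl)=[CH:4]\[CH:1]=[CH2:5]`. As drawn, from left to right, this step is a [1,5]-sigmatropic hydrogen shift.

In the reactant, the five labelled carbons run in the order C3, C9, C4, C1, C5. C3 carries a methyl group and is joined by a double bond to C9, which bears the chlorine. C9 is joined by a single bond to C4, C4 by a double bond to C1, and C1 by a single bond to C5. C5 is the methyl carbon at the end of the chain, and it holds H5. In the product, the former H5 stands on C3, which is now the saturated methylene carbon of an ethyl group, and C5 is a terminal methylene. The chlorine stays on C9 in both drawings. H5-C5 breaks and H5-C3 forms. C5-C1 and C4-C9 each rise to a double bond, while C1-C4 and C9-C3 each drop to a single bond.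

The forecaster pictured H5 passing along the chain from C5 to C3 in one movement. The forecaster expected the chlorine on C9 to leave the character of the shift unchanged. The forecaster reasoned that C9 would take no direct part in making or breaking a bond. The methyl group on C3 should give the accepting carbon a small help. The forecaster concluded that the hydrogen would sit roughly midway between C5 and C3. The forecaster assumed that both partial bonds to H5 would be stretched to a similar extent. The transition state should therefore be central. The forecaster expected the forming bond to C3 to be slightly shorter than the breaking bond to C5. For the barrier, the forecaster reasoned that the cost would come from two sources. One would be a bent transition state, and the other would be a hydrogen suspended between two carbons.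

The two carbon-hydrogen distances are the natural place to begin. On the departing side, the calculation starts from H5-C5 measuring 1.10 Å at the reactant end of the path and arrives at H5-C5 measuring 1.44 Å at the transition state. The forecast of 1.45 Å for H5-C5 was 0.01 Å too long, which counts as a hit. On the receiving side, the computed path ends with H5-C3 measuring 1.10 Å at the product end of the path, and its saddle point has H5-C3 measuring 1.43 Å at the transition state. The forecast of 1.42 Å for H5-C3 was 0.01 Å too short, which counts as a hit.

The same two bonds can also be examined through their electron sharing. By bond order is meant the Wiberg bond order in the IAO basis, by charge the IAO charge, at B3LYP-D3(BJ)/def2-SVP. The saddle point carries a bond order of 0.46 for H5-C5 at the transition state and a bond order of 0.46 for H5-C3. How far have the two bonds come? H5-C5 has made 52% of its change in bond order, and H5-C3 has made 49% of its change in bond order. On average the two forming and breaking bonds stand at 51% of their change in bond order, with a synchronicity of 0.96 at the transition state. The blind forecast that the transition state would be central holds: the transition state is central. H5-C5 and H5-C3 are about equally far along at the transition state, and along the path H5-C5 and H5-C3 change together. The path has a single stage.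

The chain itself comes next. The saddle point also carries a bond order of 1.39 for C5-C1 at the transition state and a bond order of 1.43 for C4-C9. Beside them stand a bond order of 1.46 for C1-C4 and a bond order of 1.33 for C9-C3.

The charges can be read at the two points of the path for each atom. The migrating atom appears as H5 with a charge of 0.14 e at the reactant end of the path and H5 with a charge of 0.14 e at the transition state. The calculation has C5 with a charge of -0.39 e at the reactant end of the path and C5 with a charge of -0.35 e at the transition state. At the other end of the chain it has C3 with a charge of -0.14 e at the reactant end of the path and C3 with a charge of -0.20 e at the transition state.

Energies remain. For these, energies are given in electronic energy with zero-point energy at ωB97M-V/def2-TZVP//B3LYP-D3(BJ)/def2-SVP in the gas phase and a barrier is counted from the minimum at the reactant end of the path, unless something else is named. The balance of the step comes to a reaction energy of 3.4 kcal/mol at ωB97M-V/def2-TZVP//B3LYP-D3(BJ)/def2-SVP in the gas phase, in electronic energy with zero-point energy, between the minima at the two ends of the path. The surroundings are the next question. At B3LYP-D3(BJ)/def2-SVP, in electronic energy, the SMD (solvation model based on density) continuum model of toluene in place of the gas phase moves the barrier, counted from the reactant at its lowest located minimum, by 0.0 kcal/mol: the two values count as about the same. At B3LYP-D3(BJ)/def2-SVP, in electronic energy, the SMD (solvation model based on density) continuum model of acetonitrile in place of the gas phase moves the barrier, counted from the reactant at its lowest located minimum, by 0.1 kcal/mol: the two values count as about the same. Then the climb itself. Level after level on the same structures (the saddle point and the minima on both sides, from B3LYP-D3(BJ)/def2-SVP), the barrier in electronic energy with zero-point energy above the minimum at the reactant end of the path in the gas phase reads 32.3 kcal/mol at B3LYP-D3(BJ)/def2-SVP, 33.9 kcal/mol at B3LYP-D3(BJ)/6-31G(d), 36.0 kcal/mol at M06-2X/def2-TZVP, 31.5 kcal/mol at PBE0-D3(BJ)/def2-TZVP and 36.2 kcal/mol at ωB97M-V/def2-TZVP. The blind forecast of 36.0 kcal/mol for the barrier in electronic energy with zero-point energy above the minimum at the reactant end of the path at ωB97M-V/def2-TZVP//B3LYP-D3(BJ)/def2-SVP in the gas phase was 0.2 kcal/mol too low, which counts as a hit.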